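A: The forecaster saw the structures and the bonds that change. It could see no energy, length or bond order from the calculation. The reaction as drawn is `s1c2ncc[n:2]c2c(c1C(=O)NC1CC1)-c1ccc(C)c(Cl)c1.[Br:7][CH2:3]C=C>>c1[n+:2](c2c(c(C(NC3CC3)=O)sc2nc1)-c1ccc(C)c(Cl)c1)[CH2:3]C=C.[Br-:7]`.

B: What can be read off that drawing?

A: N2 is a ring nitrogen in a six-membered ring that holds a second nitrogen, and that ring is fused to a thiophene. N2-C3 forms and C3-Br7 breaks. In the product N2 carries a positive charge, and bromide is an anion. The change drawn is a substitution of halide by the ring nitrogen of a pyridine-type heteroarene.

B: How did the forecaster reason toward a barrier?

A: The forecaster reasoned that only the attraction within the forming ion pair would pay for the charge separation. It thought N2 a weak nucleophile in an electron-poor ring. It expected the neighbouring aryl ring to get in the way of the allyl group, with some relief from a twist of that ring. The forecaster argued that the vinyl group and the good leaving group would lower the barrier. It then guessed a figure for the barrier.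

B: And the geometry?

A: The forecaster reasoned that so much charge development would call for a late transition state. It expected C3-Br7 to be stretched well beyond its normal length. It expected N2-C3 to be fairly advanced and clearly longer than a finished bond.

B: What kind of calculation answers this?

A: The source of coordinates and energies is a neural network potential, OrbMol v2. Barriers start from the complex of the two partners, in gas-phase free energy (Grimme's treatment of low modes, 298 K, 1 atm), where nothing else is named.

B: How high is the step?

A: The calculation gives a 35.4 kcal/mol barrier. The blind forecast of 27.0 kcal/mol for the barrier turned out 8.4 kcal/mol too low. The path was traced from one starting conformer.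

B: What does the saddle point look like around C3?

A: The optimised structure shows an angle N2-C3-Br7 of 166° in the transition structure.

B: And the two changing bonds in that structure?

A: Bond orders (Wiberg) and charges are from GFN2-xTB. The saddle point carries N2-C3 with a bond order of 0.45 in the transition state and C3-Br7 with a bond order of 0.32.

B: Now the lengths, taking C3-Br7 on its own.

A: The optimised structures give C3-Br7 measuring 1.96 Å at the reactant end of the path. Set beside that comes C3-Br7 measuring 2.66 Å at the saddle. The forecast of 2.50 Å for C3-Br7 turned out 0.16 Å too short.

B: And N2-C3?

A: The computed structures have N2-C3 measuring 1.49 Å at the path's product end, next to N2-C3 measuring 1.91 Å at the saddle point. The forecast of 2.03 Å for N2-C3 lay 0.12 Å too long. The potential was trained to match ωB97M-V with def2-TZVPD.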